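`C[C:8](O)=[O:5].C[C:4](O)=[O:9]`

Student: When two acetic acid molecules join through their carbonyl groups into a four-membered ring, how does the path run and how high is the climb?

Start with what is drawn. Each partner is `CC(=O)O`. In one of them the carbonyl carbon is C8 and its doubly bonded oxygen is O5; in the other the carbonyl carbon is C4 and its oxygen is O9. Each of these carbons also carries a methyl group and a hydroxyl group. The product is `C[C@:8]1(O)[O:5][C@:4](C)(O)[O:9]1`, a ring of four atoms in which carbon and oxygen alternate. To get there, C8-O9 forms and O5-C4 forms, while C8-O5 drops to a single bond and C4-O9 drops to a single bond. The methyl and hydroxyl groups stay where they are, so each ring carbon ends with four single bonds.

What would one expect from the structures alone? The forecaster reasoned that two strong double bonds are given up for two single bonds in a small ring, so the step should be uphill. It also expected the paired acids to sit low in energy at the start, and it concluded that the barrier would be very high. The forecaster inferred that a step so uphill should have a late transition state. The forecaster thought that the two identical partners would still not move symmetrically. It reasoned that one carbonyl oxygen would attack the opposite carbon, and that charge separation would build until the second bond closed. On the sequence it expected C8-O9 to change before O5-C4, and it expected a path in two stages under one transition state.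

Now walk along the path. Two conventions come before any number: unless something else is named, an energy here is an electronic energy at B3LYP-D3(BJ)/def2-SVP in the gas phase, and a barrier is counted from the complex of the two partners, and bond orders are Wiberg bond orders in the IAO basis.

Look at the top of the profile, and there at the two new contacts across the ring: 52% into the stretch of the path in which the bonds change, the electronic energy at B3LYP-D3(BJ)/def2-SVP in the gas phase stands at 54.1 kcal/mol above the complex of the two partners; C8-O9 is 1.78 Å long (bond order 0.43), O5-C4 is 1.85 Å long (0.37). For the climb itself the calculation gives a 54.1 kcal/mol barrier in electronic energy above the complex of the two partners at B3LYP-D3(BJ)/def2-SVP in the gas phase. With the energy recomputed on the same geometry, it gives a 50.6 kcal/mol barrier in electronic energy above the complex of the two partners at ωB97M-V/def2-TZVP//B3LYP-D3(BJ)/def2-SVP in the gas phase. On the height, the blind forecast of 52.0 kcal/mol for the barrier in electronic energy above the complex of the two partners at B3LYP-D3(BJ)/def2-SVP in the gas phase came out 2.1 kcal/mol too low.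

Where does this point lie between the two ends? On that question, the blind forecast that the transition state would be late does not hold: judged by how far the bond changes have come, the transition state is central.

Next look at the product end of the stretch, again at the two ring bonds and at the energy that remains: 99% into the stretch of the path in which the bonds change, the electronic energy at B3LYP-D3(BJ)/def2-SVP in the gas phase stands at 34.1 kcal/mol above the complex of the two partners; C8-O9 is 1.47 Å long (bond order 0.86), O5-C4 is 1.50 Å long (0.82).

Do the two bonds go one after the other? On the sequence, the blind forecast that C8-O9 would change before O5-C4 along the path has the numbers leaning for it: they put C8-O9 ahead, though not by enough on every measure for a firm call. As for the shape of the profile, the forecast that the path would run in two stages does not hold: the path has a single stage.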